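Let us put `C[CH2:4][N:6](N)/[C:3](N)=[NH+:5]\[CH2-:2]` on the board and read what is attached where. C2 is a terminal methylene carbon drawn with a negative charge, and its only heavy neighbour is N5, which is drawn positive, bears one hydrogen and is doubly bonded to C3. C3 carries an amino group and is singly bonded to N6. N6 in turn carries an amino group of its own and an ethyl group, and C4 is the methylene carbon of that ethyl group. So the chain of reacting atoms runs C2, N5, C3, N6, C4.

Now the product, `C[CH2:4][CH2:2][NH:5]/[C:3](N)=[N:6]/N`. The ethyl group has left N6 and sits on C2, so we read a propyl chain on N5. In bond terms, C2-C4 forms and C4-N6 breaks. As drawn, C3-N5 drops to a single bond, C3-N6 rises to a double bond, and the formal charges on C2 and N5 are gone.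

What do we want to know about this step? How high is the climb to the saddle point where the ethyl group is handed over, and what does the step give back at the product end? And, for us today, how does the number look when the same structures are evaluated at the other levels we have?

We need a convention for the energies: barriers are counted from the minimum at the reactant end of the path; unless something else is named they are given in electronic energy, in the gas phase, at B3LYP-D3(BJ)/def2-SVP. At the geometry's own level, the ethyl shift comes with a 35.2 kcal/mol barrier in electronic energy above the minimum at the reactant end of the path at B3LYP-D3(BJ)/def2-SVP in the gas phase. The step as a whole has a reaction energy of -54.7 kcal/mol in electronic energy between the minima at the two ends of the path at B3LYP-D3(BJ)/def2-SVP in the gas phase.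

Next we go to the second level on our list. The single points yield a 36.1 kcal/mol barrier in electronic energy above the minimum at the reactant end of the path at B3LYP/def2-SVP//B3LYP-D3(BJ)/def2-SVP in the gas phase. For the product end we get a reaction energy of -55.9 kcal/mol in electronic energy between the minima at the two ends of the path at B3LYP/def2-SVP//B3LYP-D3(BJ)/def2-SVP in the gas phase. Setting these two levels side by side, at B3LYP-D3(BJ)/def2-SVP, in electronic energy, the D3(BJ) dispersion term moves the barrier, counted from the minimum at the reactant end of the path, by 0.9 kcal/mol, which counts as about the same.

Then we turn to the remaining level. Here we find a 38.1 kcal/mol barrier in electronic energy above the minimum at the reactant end of the path at M06-2X/def2-TZVP//B3LYP-D3(BJ)/def2-SVP in the gas phase. The accompanying value for the whole step is a reaction energy of -59.2 kcal/mol in electronic energy between the minima at the two ends of the path at M06-2X/def2-TZVP//B3LYP-D3(BJ)/def2-SVP in the gas phase. For the barrier, set against B3LYP-D3(BJ)/def2-SVP, M06-2X/def2-TZVP//B3LYP-D3(BJ)/def2-SVP raises the barrier, counted from the minimum at the reactant end of the path, by 2.9 kcal/mol, both in electronic energy in the gas phase.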